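`[N-:5]=[N+:9]=[O:2].CCC[C:1]1=[CH:7]CCCC1>>CCC[C@:1]12CCCC[C@H:7]1[N:5]=[N:9][O:2]2`

`[N-:5]=[N+:9]=[O:2].CC(=O)OC[C:1]1=[CH:7]CCCC1>>CC(=O)OC[C@@:1]12CCCC[C@@H:7]1[N:5]=[N:9][O:2]2`

The two reactions drawn here belong to one class: read from left to right, each is a 1,3-dipolar cycloaddition of nitrous oxide to an alkene.

The single change between the two structures is the group on C1: a propyl group in the propyl member, an acetoxymethyl group in the acetoxymethyl member. Each alkene is a cyclohexene whose ring double bond joins C1 and C7; C7 carries one hydrogen, and C1 carries the varied group. In the propyl member that group is a straight chain of three carbons. In the acetoxymethyl member it is a methylene carbon bound to the oxygen of an acetate ester. The varied group stands directly on C1, an atom that gains a bond, and no bond inside it changes. The partner in both reactions is nitrous oxide, a chain of three atoms drawn with N5 at one end, N9 in the centre and O2 at the other end; N5 bears the negative formal charge and N9 the positive one. O2-C1 forms and N5-C7 forms, and no bond breaks outright. C1-C7 drops to a single bond, and O2-N9 drops to a single bond. Each product is bicyclic: a five-membered ring of C1, O2, N9, N5 and C7, with a double bond between the two nitrogens, is fused along C1-C7 to the six-membered carbocycle. In it, C1 is bound to O2, C7, a ring methylene and the varied group, while C7 keeps its hydrogen.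

All barriers here are electronic energies from one level, B3LYP-D3(BJ)/def2-SVP; no lower barrier is named where the two lie within 1.0 kcal/mol; no structure is optimised anew in the solvent model: the geometries are the gas-phase ones; the two barriers have the same kind of zero: the separated molecules. For the propyl member the barrier in the gas phase is 23.2 kcal/mol, for the acetoxymethyl member it is 23.3 kcal/mol: the two lie 0.1 kcal/mol apart, too close to call. The propyl member comes to a barrier of 22.8 kcal/mol in a conductor-like polarizable continuum model of acetonitrile, the acetoxymethyl member to one of 23.9 kcal/mol: the two lie 1.1 kcal/mol apart, and the propyl member has the lower barrier. Going from the gas phase to the conductor-like model of acetonitrile, the barrier of the propyl member moves by -0.4 kcal/mol, that of the acetoxymethyl member by +0.6 kcal/mol: the gap (the acetoxymethyl member's barrier less the propyl member's) goes from +0.1 kcal/mol to +1.1 kcal/mol and so moves by 1.0 kcal/mol. Over 268 counted pairs, made of 236 reactions of this class, a barrier's move has a median size of 0.4 kcal/mol, a gap's move one of 0.5 kcal/mol, and eight of ten gaps move by no more than 1.0 kcal/mol; 143 of the pairs have a gap that is called in the gas phase: in the conductor-like model of acetonitrile the order is kept in 127 of these, turned round in none and too close to call in 16; this pair is among those counted. As for a further pair of this class, carry the gap over from the gas phase to the conductor-like model of acetonitrile unchanged and allow 1.0 kcal/mol, which covers eight cases of ten; the barriers themselves move no further in this class: 0.4 kcal/mol in the median against 0.5 kcal/mol; these numbers are on the change of medium alone, not on how true the continuum model is. The gap of this pair moves by 1.0 kcal/mol, which lies within the 1.0 kcal/mol that covers eight cases of ten; in the gas phase the two are too close to call; in the conductor-like model of acetonitrile the propyl member has the lower barrier.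

How often such an estimate holds was counted on some computed cases of the class; for further cases it may hold less often.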